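Bonds to make and break, read off the drawn reaction `CC[C:5](=[O:6])/[C:2](C(F)F)=[C:1](/C)[O:8][SiH:9](C)C>>CC/[C:5]([O:6][SiH:9](C)C)=[C:2](\C(F)F)[C:1](C)=[O:8]`: O6-Si9 forms and O8-Si9 breaks. As drawn, from left to right, this step is a 1,5-shift of a silyl group between the two oxygens of a silyl enol ether of a 1,3-dicarbonyl compound.

Start on the left, with the reactant `CC[C:5](=[O:6])/[C:2](=[C:1](/C)[O:8][SiH:9](C)C)C(F)F`. Its carbon-carbon double bond lies between C1 and C2. C1 bears a methyl group and O8. O8 is bonded to Si9, and Si9 bears one hydrogen and two methyl groups. C2 bears a difluoromethyl group and the carbonyl carbon C5. C5 bears an ethyl group and is double-bonded to O6, which has no bond to silicon in this structure. Reading along the reacting atoms gives a chain of five, O6, C5, C2, C1 and O8, with Si9 attached at the O8 end.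

Along that chain, four bonds change between single and double. C5-C2 rises to a double bond and C1-O8 rises to a double bond. O6-C5 drops to a single bond and C2-C1 drops to a single bond. The ethyl, methyl and difluoromethyl groups keep their carbons, and Si9 keeps its hydrogen and its two methyl groups.

In the product `CC/[C:5]([O:6][SiH:9](C)C)=[C:2](/[C:1](C)=[O:8])C(F)F`, O6 now bears the silyl group, C5 bears the ethyl group and O6, C2 bears the difluoromethyl group and C1, and C1 is a ketone carbon bearing its methyl group. The reactant's carbonyl is an ethyl ketone and the product's is a methyl ketone, so the two sides of the drawn step are different compounds.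

Electronic energies in the gas phase, barriers from the reactant at its lowest located minimum; both levels on geometries from B3LYP-D3(BJ)/def2-SVP. The barrier of this step: 5.7 kcal/mol at B3LYP-D3(BJ)/def2-SVP; 6.2 kcal/mol at ωB97M-V/def2-TZVP; the move, +0.5 kcal/mol. For that change the class's median is +0.1 kcal/mol over 96 steps computed alike; eight of ten lie between -0.4 kcal/mol and +0.6 kcal/mol; this step lies inside that span. A small median move, +0.1 kcal/mol: what counts on a next step of this class computed alike is the allowance, 0.5 kcal/mol around the barrier at B3LYP-D3(BJ)/def2-SVP with the median added: it held in eight of ten or more of these steps. For this step too the sum came within the allowance: 5.8 kcal/mol, 0.4 kcal/mol from its barrier at ωB97M-V/def2-TZVP; with nothing added the two barriers lie 0.5 kcal/mol apart; this step is one of the 96 steps counted.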